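`CCC[C:9](=[O:2])[N-:5][N+:6]#[C:3]c1ccccc1`

One bond has to be made: C3-O2. Nothing has to be broken as drawn. I write the reaction out: `CCC[C:9](=[O:2])[N-:5][N+:6]#[C:3]c1ccccc1>>CCC[c:9]1[o:2][c:3](-c2ccccc2)[n:6][n:5]1`. As drawn, from left to right, this step is a ring closure of an N-acyl nitrile imine to a 1,3,4-oxadiazole.

I read the left side. C9 carries the propyl chain, a double bond to O2 and a single bond to N5. N5 has a formal negative charge. N6 has a formal positive charge and a triple bond to C3. C3 carries the phenyl ring. That gives one open chain of reacting atoms: O2, C9, N5, N6, C3. O2 and C3 are its two ends, so the new bond joins them.

Now the right side. The product has a five-membered ring and no formal charges. The ring atoms, in order, are O2, C3, N6, N5, C9. O2 is bonded to both ring carbons. N5 and N6 are the two ring nitrogens, bonded to each other. The propyl chain stays on C9. The phenyl ring stays on C3. Neither group has a bond on my list, and I leave them aside.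

I compare the drawn bonds. C9-O2 drops to a single bond. N5-C9 rises to a double bond. C3-N6 drops to a double bond.

The drawing gives me connections. It gives me no energies. For those I turn to the calculation.

By bond order is meant the Wiberg bond order in the IAO basis. Barriers are counted from the minimum at the reactant end of the path; unless something else is named they are given in electronic energy, in the gas phase, at B3LYP-D3(BJ)/def2-SVP. Along the path the bonds change in one stage.

The bond to look at is C3-O2. At 26% of the stretch of the path in which the bonds change the electronic energy at B3LYP-D3(BJ)/def2-SVP in the gas phase is 6.1 kcal/mol above the minimum at the reactant end of the path, with C3-O2 at 2.34 Å (bond order 0.20).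

Where does the transition state lie? The transition state comes at 27% of the stretch of the path in which the bonds change.

How high is the barrier? The calculation gives a barrier of 6.1 kcal/mol in electronic energy above the minimum at the reactant end of the path at B3LYP-D3(BJ)/def2-SVP in the gas phase. Beside it stands a barrier of 4.9 kcal/mol in electronic energy above the minimum at the reactant end of the path at ωB97M-V/def2-TZVP//B3LYP-D3(BJ)/def2-SVP in the gas phase.

Is this transition state early or late? Judged by how far the bond change has come at the transition state, 16% (under 40% early, over 60% late), the transition state is early; the per cent of the stretch says where it lies on the way, which is another measure.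

At what point of the stretch is C3-O2 half changed? C3-O2 is half changed at 62% of the stretch of the path in which the bonds change.

Where does C3-O2 stand next? At 74% of the stretch of the path in which the bonds change the electronic energy at B3LYP-D3(BJ)/def2-SVP in the gas phase is 6.1 kcal/mol below the minimum at the reactant end of the path, with C3-O2 at 1.77 Å (bond order 0.71). At 74% of that stretch the path is not yet at its end: the energy there lies 26.8 kcal/mol above the minimum at the product end of the path. The step as a whole has a reaction energy in electronic energy between the minima at the two ends of the path at B3LYP-D3(BJ)/def2-SVP in the gas phase that comes to -32.9 kcal/mol. B3LYP-D3(BJ)/def2-SVP puts this step's reaction energy too high: on the same geometries ωB97M-V/def2-TZVP gives -41.9 kcal/mol.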